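`C[c:8]1[cH:5][n:2][n:9][n:3]1O`

What does exchanging the methyl group on C8 for an amino group do to the barrier and the transition state of the ring opening of a hydroxyl-bearing triazole to a diazo compound?

Both reactants, `C[c:8]1[cH:5][n:2][n:9][n:3]1O` and `N[c:8]1[cH:5][n:2][n:9][n:3]1O`, are five-membered rings of two carbons and three nitrogens. The hydroxyl group sits on N3, one end of the bond that breaks, N3-N9. The varied group sits on C8, which is directly bonded to N3, and C5 carries a hydrogen. So the change lies next to the breaking bond, on an atom that takes part itself: C8-N3 rises to a double bond and C8-C5 drops to a single bond, while N2 and N9 end as a diazo group on C5.

From these structures one would expect a group on C8 with a lone pair to feed the developing C8-N3 double bond. The forecaster reasoned that the amino group should share its lone pair with C8 and N3 in the product, and that the same donation should operate partway along the path. It reasoned that this donation should loosen N3-N9 in the reactant. The forecaster judged that the methyl group could give only weak donation and would leave the barrier near its intrinsic value. The forecaster concluded that the amino member would have the lower barrier and that the gap between the members could be given as one figure.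

Now the barriers. Unless something else is named, an energy here is an electronic energy at ωB97M-V/def2-TZVP on geometries from B3LYP-D3(BJ)/def2-SVP in the gas phase, and a barrier is counted from the minimum at the reactant end of the path. The blind forecast that the amino member would have the lower barrier holds: the barrier in electronic energy above the minimum at the reactant end of the path at ωB97M-V/def2-TZVP//B3LYP-D3(BJ)/def2-SVP in the gas phase for the methyl member, 29.0 kcal/mol, is higher than that for the amino member, 23.8 kcal/mol. On the size of the gap, the blind forecast of 5.0 kcal/mol for the gap by which the amino member would lie below the other, both barriers taken in electronic energy above the minimum at the reactant end of the path at ωB97M-V/def2-TZVP//B3LYP-D3(BJ)/def2-SVP in the gas phase, came out 0.2 kcal/mol too small, which counts as a hit. From the methyl member to the amino member, the barrier in electronic energy above the minimum at the reactant end of the path at ωB97M-V/def2-TZVP//B3LYP-D3(BJ)/def2-SVP in the gas phase of the amino member lies 5.2 kcal/mol below that of the methyl member.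

Now the transition states. The bond to ask about is N3-N9, the one that breaks beside the substituted carbon. The bond orders are of Wiberg's kind, in the IAO basis, at B3LYP-D3(BJ)/def2-SVP. For this bond, the two members are about the same in the N3-N9 distance and the share of its change in bond order that N3-N9 has made, all at the transition state. As for the place on the path, the transition state is late in both members. Where the step ends is the next question, and here the reaction energy in electronic energy between the minima at the two ends of the path at ωB97M-V/def2-TZVP//B3LYP-D3(BJ)/def2-SVP in the gas phase for the amino member, 7.0 kcal/mol, is lower than that for the methyl member, 14.7 kcal/mol.

For comparison, the methyl member has a 24.0 kcal/mol barrier in electronic energy above the minimum at the reactant end of the path at B3LYP-D3(BJ)/def2-SVP in the gas phase for the methyl member. The amino member has a 19.0 kcal/mol barrier in electronic energy above the minimum at the reactant end of the path at B3LYP-D3(BJ)/def2-SVP in the gas phase for the amino member.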